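The bonds to be made and broken are named by the labels of `C[S@+:3]([CH2-:8])[CH2:4][CH2:7]c1ccccc1F>>C[S:3][CH3:8].Fc1ccccc1[CH:7]=[CH2:4]`: H7-C8 forms, while H7-C7 and C4-S3 break. The step drawn here, read from left to right, is an alpha',beta elimination of a free sulfonium ylide over five centres, the ylide carbon taking the beta hydrogen, giving an alkene and a sulfide. The reactant `[CH2-:8][S@@+:3](C)[CH2:4][CH2:7]c1ccccc1F` is neutral overall and has two formal charges on neighbouring atoms: S3 carries the plus charge, and C8, a methylene carbon bonded to S3, carries the minus charge. S3 is a stereocentre as drawn and bears three carbon substituents: a methyl group, C8 and C4. C4 is a methylene carbon that joins S3 to C7. C7 is the benzylic carbon and bears C4, H7, a second hydrogen and a benzene ring, which has a fluorine on the carbon ortho to C7. The chain C8, S3, C4, C7, H7 links the carbon that receives H7 to the carbon that gives it up. One product is dimethyl sulfide, `C[S:3][CH3:8]`: C8 now bears the former H7 as its third hydrogen and is a methyl group, and S3 has no formal charge. The other is ortho-fluorostyrene, `[CH2:4]=[CH:7]c1ccccc1F`: C7-C4 rises to a double bond, with C7 bearing the ring and one hydrogen and C4 bearing two hydrogens. The two barriers told here count from the reactant at its lowest located minimum; in this class one molecule passes through the saddle point; all at B3LYP-D3(BJ)/def2-SVP, geometries and harmonic frequencies too, as an ideal gas at 298.15 K and 1 atm. To reach a free energy of activation the electronic barrier is corrected for zero-point energy, for thermal enthalpy and, through minus the temperature times its change, for entropy. The correction of -1.8 kcal/mol carries this step's electronic barrier, 8.9 kcal/mol, to the barrier in free energy, 7.1 kcal/mol. With 62 of the class's steps counted the median correction is -1.9 kcal/mol; four in five range from -2.4 kcal/mol to -1.3 kcal/mol; the step told here lies inside that range. With 1.9 kcal/mol taken off, the electronic barrier met the barrier in free energy within 0.6 kcal/mol in at least four of five counted steps; the same serves for a further step of the class. Here: 7.0 kcal/mol with the median correction, 7.1 kcal/mol by the calculation: 0.1 kcal/mol apart, inside the margin.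

How often such an estimate holds was counted on some computed cases of the class; for further cases it may hold less often.

B3LYP-D3(BJ)/def2-SVP puts this step's electronic barrier too low: on the same geometries ωB97M-V/def2-TZVP gives 16.1 kcal/mol.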